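How far does the barrier of this step move between two kinds of calculation, and what should I allow for on a next step of its class: `O=[N+]([O-])c1ccc(C[C:7]#[CH:2])cc1.Cl[B:8](Cl)[Cl:5]>>O=[N+]([O-])c1ccc(C/[C:7](=[CH:2]/[Cl:5])[B:8](Cl)Cl)cc1`?

Let us start with the bonds that have to be made and broken: C7-B8 and C2-Cl5 form, and B8-Cl5 breaks. The step drawn here, read from left to right, is a haloboration of an alkyne, boron and the halogen adding to one side over four centres.

The alkyne is `[CH:2]#[C:7]Cc1ccc([N+](=O)[O-])cc1`, and its partner is boron trichloride, `Cl[B:8](Cl)[Cl:5]`. In the alkyne, C2 is the terminal carbon and carries one hydrogen, while C7 carries a methylene group. That methylene group links the triple bond to a six-membered benzene ring, and a nitro group stands para to it on the ring. The nitro nitrogen is drawn with a positive formal charge and one of its oxygens with a negative one. In boron trichloride, B8 carries three chlorine atoms, Cl5 among them, and nothing else.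

The product is `O=[N+]([O-])c1ccc(C/[C:7](=[CH:2]/[Cl:5])[B:8](Cl)Cl)cc1`. In it, C7-C2 drops to a double bond. C7 bears B8 beside the methylene group, and C2 bears Cl5 beside its hydrogen. B8 now bears C7 and two chlorine atoms. Cl5 and B8 are drawn cis across the new double bond.

Counted from the separated molecules: electronic energies, gas phase, geometries from B3LYP-D3(BJ)/def2-SVP throughout. From B3LYP-D3(BJ)/def2-SVP to ωB97M-V/def2-TZVP this step's barrier goes from 14.2 kcal/mol to 19.3 kcal/mol: by +5.1 kcal/mol. The moves of 87 steps computed alike in its class have the median +4.5 kcal/mol; the middle eight tenths reach from +3.1 kcal/mol to +5.2 kcal/mol: this step lies inside that span. The class's median added to the barrier at B3LYP-D3(BJ)/def2-SVP estimates the barrier at ωB97M-V/def2-TZVP for a next step computed alike, 1.4 kcal/mol being the allowance: it held in eight of ten or more of these steps. 5.1 kcal/mol is this step's miss with nothing added, 0.6 kcal/mol its miss with the median added (14.2 kcal/mol gives 18.7 kcal/mol, against 19.3 kcal/mol at ωB97M-V/def2-TZVP); the second is within the allowance. This step is one of the 87 steps counted.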